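Seeing `c1cccc(Cn2cc(nn2)C(=O)N[c:8]2c(O)cc[c:7](C)[cH:9]2)c1C(F)(F)F.[CH3:5]>>C(c1nnn(c1)Cc1c(cccc1)C(F)(F)F)(N[C:8]1[C@@H:9]([CH3:5])[C:7](C)=CC=C1O)=O`, the forecaster thought at once of what the ring would pay. The drawing shows an addition of a small carbon radical to a ring carbon of a six-membered aromatic ring. The ring of the substrate carries the ring methyl group on C7 and the amide nitrogen on C8, and C9, bearing hydrogen, lies between these two carbons. In the drawn product C9 carries both its hydrogen and the new methyl group.

The forecaster reasoned that C9 would turn from planar to tetrahedral, and that the new bond would only partly repay the loss to the ring. It argued that the amide nitrogen on C8 could stabilize the developing radical. The methyl group on C7 should help a little. The hydroxyl group was thought to contribute little directly, though the forecaster reasoned that it would enrich the ring overall. The forecaster judged the methyl radical nearly neutral in polarity, and it expected these effects to lower the barrier only slightly relative to plain benzene. Against this, the two substituents flanking C9 should add some cost, though an approach from above the ring should avoid much of it. The forecaster assumed that the distant triazole and trifluoromethylbenzyl groups would matter only through a slight long-range attraction. It concluded that these offsetting effects would leave the barrier a little under that of plain benzene. The forecaster expected an early transition state, with a long forming bond between C9 and C5.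

Now for the calculation: the zero is the separate molecules, in gas-phase electronic energy. The neural network potential OrbMol v2 produced both geometries and energies. The addition of C5 to C9 carries a barrier of 7.3 kcal/mol. The blind guess of 7.5 kcal/mol for the barrier proved 0.2 kcal/mol too high. Next comes a reaction energy of -18.7 kcal/mol between the separated, relaxed molecules of the two sides. At this level the addition is downhill, so the guess that the new bond would only partly repay the loss to the ring did not hold. The barrier belongs to a single starting conformer.

The geometry can be read in three pictures. The two ring bonds at the attacked carbon appear with C8-C9 of length 1.39 Å at the path's start and C7-C9 measuring 1.38 Å at the start of the path. The same pair stands with C8-C9 measuring 1.42 Å in the transition state and C7-C9 measuring 1.41 Å in the transition structure. The third picture has C8-C9 of length 1.50 Å in the path's last minimum and C7-C9 measuring 1.50 Å at the path's end, beside C9-C5 of length 1.55 Å in the path's last minimum. The remaining length belongs to the new bond, with C9-C5 of length 2.19 Å at the saddle point. The forecast of 2.30 Å for C9-C5 was 0.11 Å too long. The potential was fitted to ωB97M-V/def2-TZVPD. A correction fitted to DFT on steps of this kind raised the energy of the separated reactants by four tenths of a kcal/mol.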